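Study note, furan plus nitroso pair. Ethyl member: `CC[c:7]1[cH:5][cH:4][cH:9]o1` with `C[N:6]=[O:2]`. Methoxy member: `CO[c:7]1[cH:5][cH:4][cH:9]o1` with that same partner. In both furans the ring oxygen sits between C7 and C9. C7 carries the varied group, C9 carries only hydrogen, and C4 and C5 complete the five-membered ring. The partner has a methyl on N6, and O2 is the terminal oxygen. The labelled ethyl reaction is `CC[c:7]1o[cH:9][cH:4][cH:5]1.C[N:6]=[O:2]>>CC[C@@:7]12O[C@@H:9]([CH:4]=[CH:5]1)[N:6](C)[O:2]2`, and the methoxy one is `CO[c:7]1o[cH:9][cH:4][cH:5]1.C[N:6]=[O:2]>>CO[C@@:7]12O[C@@H:9]([CH:4]=[CH:5]1)[N:6](C)[O:2]2`. Two new bonds form, C9-N6 and C7-O2. C4-C5 rises to a double bond, and N6-O2 drops to a single bond. The varied group therefore stands directly on an atom that takes up a new bond. At the transition state the reacting atoms form a ring of six atoms, exo in both members.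

The forecaster reasoned that a methoxy group on C7 would feed lone-pair density into the furan ring. It expected this to raise the occupied orbital of the diene and to narrow the gap to the nitroso partner. The forecaster pictured positive charge collecting around C7, and it expected the methoxy oxygen to stabilise that charge. An ethyl group would offer weaker help. The forecaster concluded that the methoxy member would have the lower barrier, and it guessed a definite size for the gap.

Energies are given in electronic energy at ωB97M-V/def2-TZVP//B3LYP-D3(BJ)/def2-SVP in the gas phase, unless something else is named, and a barrier is counted from the separated molecules. The blind forecast that the methoxy member would have the lower barrier holds: the barrier in electronic energy above the separated molecules at ωB97M-V/def2-TZVP//B3LYP-D3(BJ)/def2-SVP in the gas phase for the methoxy member, 15.3 kcal/mol, is lower than that for the ethyl member, 19.8 kcal/mol. In the calculation, the barrier in electronic energy above the separated molecules at ωB97M-V/def2-TZVP//B3LYP-D3(BJ)/def2-SVP in the gas phase of the methoxy member lies 4.5 kcal/mol below that of the ethyl member. On the size of that gap, the blind forecast of 3.0 kcal/mol for the gap by which the methoxy member would lie below the other, both barriers taken in electronic energy above the separated molecules at ωB97M-V/def2-TZVP//B3LYP-D3(BJ)/def2-SVP in the gas phase, came out 1.5 kcal/mol too small, which counts as a hit.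

Now each member's transition state, one forming bond at a time. Bond orders are Wiberg bond orders in the IAO basis, at B3LYP-D3(BJ)/def2-SVP. C7 carries the changed group, and the bond it makes is the one to look at now. C7-O2 at the transition state of the methoxy member, 2.17 Å, is longer than that bond at the transition state of the ethyl member, 2.12 Å. At the other end of the diene, C9-N6 at the transition state of the ethyl member, 1.79 Å, is shorter than that bond at the transition state of the methoxy member, 1.83 Å. Within each member, at the transition state of the ethyl member, C9-N6 is further along than C7-O2, and at the transition state of the methoxy member, C9-N6 is further along than C7-O2.

How far have the two bonds come overall? For the ethyl case, the two forming bonds have made 50% of their change in bond order on average at the transition state of the ethyl member. Turning to the methoxy case, the two forming bonds have made 45% of their change in bond order on average at the transition state of the methoxy member. And how evenly do they change? The synchronicity at the transition state of the ethyl member, 0.75, is larger than that at the transition state of the methoxy member, 0.68. As for the place on the path, the transition state is central in both members.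

Next, where the step ends. The reaction energy in electronic energy between the separate, relaxed molecules of the two sides at ωB97M-V/def2-TZVP//B3LYP-D3(BJ)/def2-SVP in the gas phase for the methoxy member, -13.8 kcal/mol, is lower than that for the ethyl member, -9.5 kcal/mol.

For the method that supplied the geometries, the barrier in electronic energy above the separated molecules at B3LYP-D3(BJ)/def2-SVP in the gas phase for the ethyl member, 14.7 kcal/mol, is higher than that for the methoxy member, 9.7 kcal/mol.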